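`[CH:7]#[N+:8][NH-:9].Fc1c(F)c(F)c([C:6]#[CH:2])c(F)c1F>>Fc1c(F)c(F)c(-[c:6]2[cH:7][n:8][nH:9][cH:2]2)c(F)c1F`

`[CH:7]#[N+:8][NH-:9].COC(=O)C[C:6]#[CH:2]>>COC(=O)C[c:6]1[cH:7][n:8][nH:9][cH:2]1`

As drawn, from left to right, either reaction is a 1,3-dipolar cycloaddition of a nitrile imine to an alkyne.

The two structures differ in one group, the substituent on C6 of the alkyne: a pentafluorophenyl group in the pentafluorophenyl member, a (methoxycarbonyl)methyl group in the (methoxycarbonyl)methyl member. The rest of the drawing is the same in both. The nitrile imine is the three-atom chain C7, N8, N9: C7 carries one hydrogen and is triple-bonded to N8, which bears the formal positive charge, and N9 carries one hydrogen and the formal negative charge. The alkyne has the triple bond C6-C2, and C2 is its terminal carbon, with one hydrogen. Two bonds form in each reaction: C7-C6 and N9-C2. No bond is drawn as breaking. C7-N8 and C6-C2, triple bonds in the reactants, are ring bonds of the product. The changed group is attached directly to C6, an atom that gains a bond, and C2, the other alkyne carbon, carries no group. In the pentafluorophenyl member, C6 is bonded to a carbon of a benzene ring whose other five positions carry fluorine. In the (methoxycarbonyl)methyl member, C6 is bonded to a methylene carbon, and that carbon carries a methyl ester. Each product is a pyrazole: a five-membered ring of C6, C7, N8, N9 and C2, with hydrogen on C7, N9 and C2 and the changed group on C6.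

The geometries come from B3LYP-D3(BJ)/def2-SVP for both kinds of energy, the harmonic frequencies from the same level; for either member a barrier is the height above the separated molecules; which barrier is the lower is said only for gaps over 1.0 kcal/mol; the barriers are given at B3LYP-D3(BJ)/def2-SVP, in the gas phase, all of them; for the free energies every molecule counts as an ideal gas at 1 atm and 298.15 K; two freely moving molecules have become one body at the saddle point, which trades translation and rotation for vibration, and the free energy counts this trade where the electronic energy does not.

For the pentafluorophenyl member the barrier in electronic energy is 5.2 kcal/mol, for the (methoxycarbonyl)methyl member it is 5.5 kcal/mol: the two lie 0.3 kcal/mol apart, too close to call.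

In free energy, the pentafluorophenyl member has a barrier of 17.3 kcal/mol and the (methoxycarbonyl)methyl member one of 18.4 kcal/mol; the gap is 1.1 kcal/mol, and the lower barrier is the pentafluorophenyl member's.

The pentafluorophenyl member's barrier moves by +12.1 kcal/mol from electronic energy to free energy, the (methoxycarbonyl)methyl member's by +12.9 kcal/mol; taken as the (methoxycarbonyl)methyl member's barrier less the pentafluorophenyl member's, the gap is +0.3 kcal/mol in electronic energy and +1.1 kcal/mol in free energy, a move of 0.8 kcal/mol.

Across 107 counted pairs of 111 reactions in this class, a barrier's move has a median size of 12.0 kcal/mol, a gap's move one of 0.4 kcal/mol, and eight of ten gaps move by no more than 0.8 kcal/mol; the order that is called in electronic energy, in 50 pairs, stands in free energy in 39, is turned round in none and is too close to call in 11; the class's count takes in this pair too.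

With a further pair of the class in view, the gap in free energy is usually found within 0.8 kcal/mol of the gap in electronic energy; a barrier by itself moves by 12.0 kcal/mol in the median, at least twice as far as a gap (0.4 kcal/mol); what is counted is what the change of the kind of energy does to a pair's gap, not the error of the harmonic treatment.

Here the gap moves by 0.8 kcal/mol, which is within the allowance of 0.8 kcal/mol; and an order that cannot be called in electronic energy is called in free energy: the lower barrier is the pentafluorophenyl member's.

How often such an estimate holds was counted on some computed cases of the class; for further cases it may hold less often.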